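`COc1cccc(/[N:1]=[C:2](\C)[O:8][C:4](C)=O)c1>>COc1cccc([N:1]([C:2](C)=[O:8])[C:4](C)=O)c1`

`COC/[N:1]=[C:2](\C)[O:8][C:4](C)=O>>COC[N:1]([C:2](C)=[O:8])[C:4](C)=O`

Taken from left to right as drawn, the one reaction is a Mumm rearrangement and so is the other.

Both reactions work on the same chain of four atoms, N1, C2, O8 and C4, and the same bonds change in each. On the left-hand side of each reaction, N1 is doubly bonded to C2. C2 carries a methyl group and a single bond to O8, and O8 carries an acetyl group whose carbonyl carbon is C4. On the right-hand side, N1 carries two acetyl groups: one is built on C2, with O8 as its carbonyl oxygen, and the other is built on C4. N1-C4 forms and O8-C4 breaks. C2-O8 rises to a double bond and C2-N1 drops to a single bond.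

The one group that is changed is the group on N1. In the 3-methoxyphenyl member, N1 is bonded to a carbon of a benzene ring, and a methoxy group stands on the ring in the meta position to that carbon. Its oxygen lies four bonds from N1. In the methoxymethyl member, N1 is bonded to a methylene carbon that bears a methoxy group, and that oxygen lies two bonds from N1. On both sides of each reaction the group stands directly on N1, an atom whose bonds change. Its neighbour on N1 is the doubly bonded C2 on the left-hand side, and singly bonded C2 and C4 on the right-hand side.

For both members the reaction energy is taken between the reactant and the product, each at its lowest located minimum, right-hand side less left-hand side; the structures of reactants and products were optimised once, in the gas phase, and both media use them; reaction energies are ranked with their signs, the more negative being the lower, and not ranked at 1.0 kcal/mol or less apart; neither the kind of energy nor the level changes: each number is an electronic reaction energy at B3LYP-D3(BJ)/def2-SVP.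

For the reaction energy in the gas phase the calculation returns -14.4 kcal/mol for the 3-methoxyphenyl member and -20.4 kcal/mol for the methoxymethyl member: the methoxymethyl member is lower in reaction energy by 6.0 kcal/mol.

The reaction energies in a conductor-like polarizable continuum model of acetonitrile are -15.6 kcal/mol (the 3-methoxyphenyl member) and -20.5 kcal/mol (the methoxymethyl member); the methoxymethyl member's reaction energy is the lower of the two, by 4.9 kcal/mol.

Subtracting the 3-methoxyphenyl member's reaction energy from the methoxymethyl member's gives the energy of a formal exchange: the methoxymethyl member's reaction forwards, the 3-methoxyphenyl member's backwards.

Putting the conductor-like model of acetonitrile in place of the gas phase shifts the 3-methoxyphenyl member's reaction energy by -1.2 kcal/mol and the methoxymethyl member's by -0.1 kcal/mol; the difference between the two changes by 1.1 kcal/mol, from -6.0 kcal/mol to -4.9 kcal/mol.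

For 136 pairs from 109 reactions of the class, this change of medium shifts a reaction energy by 0.9 kcal/mol and the difference within a pair by 0.7 kcal/mol, median sizes; in eight pairs out of ten the difference changes by at most 1.2 kcal/mol; of 96 pairs with a lower member in the gas phase, that member is still the lower in the conductor-like model of acetonitrile in 92, the other one in none, and the call is too close in 4; this pair is part of that count.

If the pair is a new one of this class, the difference in the conductor-like model of acetonitrile can be put equal to the one in the gas phase, a rule that is off by 1.2 kcal/mol or less eight times out of ten; the ranking is kept in 92 of 96 ranked pairs; one reaction energy alone shifts by 0.9 kcal/mol in the median, more than the 0.7 kcal/mol of a difference but short of double; the 1.2 kcal/mol reflects how the differences scatter, not how accurate the continuum model is.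

Held against that rule, this pair's difference changes by 1.1 kcal/mol, within the rule's 1.2 kcal/mol; the ranking is the same both times: the methoxymethyl member lies lower in the gas phase and in the conductor-like model of acetonitrile.

How often such an estimate holds was counted on some computed cases of the class; for further cases it may hold less often.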